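A naphthalene and a furan form the core of this molecule, tied together by one bond from a naphthalene carbon to a furan carbon, and you asked what it costs to swing the furan past the naphthalene. The whole structure is `[c:2]1([c:6](c(c[o:5]1)C)[CH2:7]OC(C)=O)-[c:9]1[c:8](c2cccc(c2c[cH:3]1)CC)[O:1]C(=O)C`, and the moving part is the bond C9-C2. The naphthalene also carries an acetoxy group at C8 and an ethyl group on its far ring, while the furan carries a methyl group and, at C6, an acetoxymethyl group. What happens here is a rotation around the bond linking two aromatic rings, through the plane. Around C9-C2, C3 bears a hydrogen, C8 bears an ester oxygen, O5 is bare and C6 bears a methylene carbon. A neural network potential named OrbMol v2 supplied both energies and geometries. Going through the plane brings C8 past O5 and C3 past C6.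

The forecaster, holding only the drawing, reasoned that each ring offered one bulky neighbour and one small one, and that this passage paired bulky with small, which kept the acetoxy and acetoxymethyl groups apart and made it a low route. Some costs still remained in the flat form: H3 pressed against the methylene carbon, the lone pairs on O1 repelled those on O5, and the folded acetate arms lost the contact they had enjoyed across the twisted rings. Relief came from the wide outer angles of the furan, which splayed the neighbours apart. The forecaster also saw that the acetoxy group could stand perpendicular to the naphthalene and that the methylene could swing its acetoxy arm out of plane. Regained conjugation between the rings was thought to repay part of the strain. The forecaster therefore settled on a barrier of only modest height. For the start, a clearly twisted form seemed likely, since one bulky neighbour on each ring, together with attractive contact between the acetate groups and the rings, outweighed the conjugation.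

Now walk through the calculated path, beginning with its geometry. The potential mimics ωB97M-V with def2-TZVPD. The twist about C9-C2 reads 4° at the top, against about 80° at the outset and about 45° at the finish. On the twist at the start the forecaster gave 50°, which is about 30° too narrow. At the top the torsion angle C8-C9-C2-C6 comes to 177°. On the edge where C8 faces O5, the closest contact at the top is O1···O5 at 2.59 Å. At the top, where C3 meets C6, H3···H7 is down to 2.06 Å. C9-C2 keeps the value 1.47 Å from start to end. The angle C9-C2-O5 is 118° at the outset, 117° at the top and 118° at the finish. With the geometry in hand, turn to the energy. Gas-phase electronic energy is meant, measured from the starting form. Your answer is a climb of 2.9 kcal/mol to the saddle point. The path was followed from a single initial conformer. The guess for the barrier, 3.5 kcal/mol, ended up 0.6 kcal/mol too high. End minus start comes to 0.2 kcal/mol, and the two count as level. A second flat form, C8 beside C6, was left out.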